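Two bonds change in `O=CC[N:9]1CCCC1.COC(=O)[CH2:3][Cl:4]>>COC(=O)[CH2:3][N+:9]1(CC=O)CCCC1.[Cl-:4]`: N9-C3 forms and C3-Cl4 breaks. The step drawn here, read from left to right, is a Menshutkin reaction (an amine with an alkyl halide). The left-hand molecule holds a five-membered ring. Its ring nitrogen, N9, also carries a side chain that ends in an aldehyde group. In the other molecule, C3 is a methylene carbon standing between the ester group and the chlorine. On the right, N9 bears four carbon substituents and a formal positive charge, and Cl4 has departed as a chloride ion with a formal negative charge. Two neutral molecules have thus become a cation and an anion.

How high is the saddle point that separates these two sides? When one figure is quoted as the barrier of this step, how does that figure depend on the method and on the medium? Energies enter at this point, and what follows is electronic energy at ωB97M-V/def2-TZVP on geometries from B3LYP-D3(BJ)/ma-def2-SVP (with p functions on hydrogen) in a conductor-like polarizable continuum model of acetonitrile wherever nothing else is named, with each barrier counted from the separated molecules; the geometries were optimised in that medium too. The saddle point carries a 14.2 kcal/mol barrier in electronic energy above the separated molecules at ωB97M-V/def2-TZVP//B3LYP-D3(BJ)/ma-def2-SVP (with p functions on hydrogen) in a conductor-like polarizable continuum model of acetonitrile.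

Now the structures stay fixed and the method alone is varied, which places several figures on one and the same saddle point. On the geometries optimised at B3LYP-D3(BJ)/ma-def2-SVP (with p functions on hydrogen), the saddle point's and those of the minima on both sides, the barrier in electronic energy above the separated molecules in a conductor-like polarizable continuum model of acetonitrile comes to 5.4 kcal/mol at B3LYP-D3(BJ)/ma-def2-SVP (with p functions on hydrogen), 12.2 kcal/mol at PBE0-D3(BJ)/def2-TZVP, 14.9 kcal/mol at ωB97X-D/def2-TZVP and 14.2 kcal/mol at ωB97M-V/def2-TZVP.

The medium is the remaining variable, and the calculation examines it with the method used for the geometries, taking three continuum models in turn. Going from the gas phase to a conductor-like polarizable continuum model of dichloromethane at B3LYP-D3(BJ)/ma-def2-SVP (with p functions on hydrogen), both on the geometries optimised in a conductor-like polarizable continuum model of acetonitrile, in electronic energy, lowers the barrier, counted from the separated molecules, by 4.6 kcal/mol. With the second continuum, going from the gas phase to a conductor-like polarizable continuum model of acetonitrile at B3LYP-D3(BJ)/ma-def2-SVP (with p functions on hydrogen), both on the geometries optimised in a conductor-like polarizable continuum model of acetonitrile, in electronic energy, lowers the barrier, counted from the separated molecules, by 5.3 kcal/mol. With the third, going from the gas phase to a conductor-like polarizable continuum model of water at B3LYP-D3(BJ)/ma-def2-SVP (with p functions on hydrogen), both on the geometries optimised in a conductor-like polarizable continuum model of acetonitrile, in electronic energy, lowers the barrier, counted from the separated molecules, by 5.4 kcal/mol.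

Where does the step lead once N9-C3 stands and C3-Cl4 is gone? The step has a reaction energy of -17.0 kcal/mol in electronic energy between the minima at the two ends of the path at ωB97M-V/def2-TZVP//B3LYP-D3(BJ)/ma-def2-SVP (with p functions on hydrogen) in a conductor-like polarizable continuum model of acetonitrile. The calculation also gives a reaction energy of -21.8 kcal/mol in electronic energy between the minima at the two ends of the path at B3LYP-D3(BJ)/ma-def2-SVP (with p functions on hydrogen) in a conductor-like polarizable continuum model of acetonitrile.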